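How high is the barrier of this one step?

The step as drawn: `Nc1c2c(nc(c(c2)-c2nc[n:1]cc2)-c2occc2)[nH]n1.[CH3:9][Br:3]>>n1c(-c2c(nc3c(c(N)n[nH]3)c2)-c2ccco2)cc[n+:1](c1)[CH3:9].[Br-:3]`.

As drawn, the step is a halide displacement at carbon by a pyridine-type ring nitrogen.

Reading the drawing: N1 sits in a six-membered ring that has a second ring nitrogen, with one carbon between the two. Both ring atoms bonded to N1 are carbons carrying a hydrogen and no other group. The carbon across the ring from N1 ties this ring to a core of two fused rings, and that core bears the amino group and the furan ring. The substrate has other nitrogens too, but the drawn change happens at N1. C9 carries three hydrogens and Br3.

One bond forms, N1-C9, and one breaks, C9-Br3. Both reactants are neutral as drawn. On the right, N1 bears a formal positive charge and Br3 is bromide.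

Open questions for later me: how long are N1-C9 and C9-Br3 at the saddle point? What angle do the three atoms make there? Which partner gives up charge? How high does the barrier lie?

Keep the pictures side by side. For reference, the computation finds C9-Br3 of length 1.94 Å at the start of the path and an N1-C9 distance of 1.46 Å at the path's end. The saddle point shows N1-C9 measuring 1.89 Å and C9-Br3 at 2.50 Å at the saddle. Around C9, the computed structure has an angle N1-C9-Br3 of 179° at the saddle.

Lengths alone leave out bond orders and charge. For those, charges and Wiberg bond orders are those of GFN2-xTB. The two changing bonds carry an N1-C9 bond order of 0.42 in the transition state and a C9-Br3 bond order of 0.51.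

Which partner gives? The substrate has given up charge at the transition state, and the bromomethane has taken up charge at the transition state.

That leaves the energy. On that side, barriers start from the complex of both partners, as gas-phase electronic energy, unless said otherwise. OrbMol v2 (a neural network potential) yielded both geometries and energies. For this step the calculation arrives at a barrier of 31.6 kcal/mol. The path began from one starting conformer. The potential approximates ωB97M-V in def2-TZVPD.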